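Start with the groups on and next to the reacting atoms in `COC[N:2]=[N+:7]=[N-:4].O=[N+]([O-])[C:5]1=[CH:1]CCC1>>COC[N:2]1[N:7]=[N:4][C@@:5]2([N+](=O)[O-])CCC[C@@H:1]12`. The step drawn here, read from left to right, is a 1,3-dipolar cycloaddition of an azide to an alkene. What do you see on the azide? N2 carries a methylene group, and that methylene is bonded to the oxygen of a methoxy group. N2 is joined to N7, which bears a formal plus charge, and N7 is joined to N4, the end nitrogen, with a formal minus charge. And the other molecule? It is a five-carbon ring with one double bond, C1-C5. C5 carries a nitro group, C1 carries a hydrogen, and each of the two is bonded to a ring methylene. Which bonds change? You pair the ends of the azide with the ends of the double bond: N2-C1 forms and N4-C5 forms, two new bonds. C1-C5 drops to a single bond, and so does N2-N7. In the product, N2, N7, N4, C5 and C1 make up a five-membered ring that shares C1-C5 with the carbon ring. N7 and N4 carry no formal charge there, and C1 and C5 are drawn with a defined configuration. No structure was relaxed in a solvent model: each such model acts on the gas-phase geometries as they are; all barriers rest on electronic energies from B3LYP-D3(BJ)/def2-SVP; as its zero a barrier has the separated molecules. The barrier of this step is 8.1 kcal/mol in a conductor-like polarizable continuum model of acetonitrile, 7.2 kcal/mol in the SMD (solvation model based on density) continuum model of acetonitrile; the shift with the change of model is -0.9 kcal/mol. Across the 647 steps counted in this class, the same change of model shifts the barrier by -1.4 kcal/mol in the median, and by -1.7 kcal/mol to -1.0 kcal/mol in eight of ten; this step belongs to those counted and lies above that span. For a further step that belongs to this class, to get the barrier in the SMD model of acetonitrile, take 1.4 kcal/mol off the one in the conductor-like model of acetonitrile; the margin that goes with the estimate is 0.4 kcal/mol (so far does the span reach from its median); what the margin covers is the shift's spread among the counted steps, not a model's error. Carried out on this step, the rule gives 8.1 kcal/mol less 1.4 kcal/mol, that is 6.7 kcal/mol, and the calculation in the SMD model of acetonitrile has 7.2 kcal/mol, and that leaves 0.5 kcal/mol, outside the margin; without the 1.4 kcal/mol of the rule the gap is 0.9 kcal/mol.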